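This case concerns a copper hydride complex of an alkene, and the discussion opens on its bond changes: in the step `[CuH:4]<-1(<-[C]2N(C=CN2c2c(C)cccc2C)c2c(C)cccc2C)<-[CH:2](Cc2cc(c(OC(=O)/C=C/c3c(cc(cc3)Cl)Cl)cc2)OC)=[CH2:1]1>>[Cu:4](<-[C]1N(c2c(cccc2C)C)C=CN1c1c(C)cccc1C)[CH2:1][CH2:2]Cc1ccc(OC(/C=C/c2ccc(Cl)cc2Cl)=O)c(OC)c1`, as the drawing has it, C2-H4 forms while Cu4-H4 and Cu4-C2 break. What happens here is the shift of a hydride from copper to the inner carbon of a bound alkene. Reading the drawing begins at the metal. The ligands of Cu4 at the start include a dixylyl imidazolylidene carbene. Beside the carbene, Cu4 holds H4 as a hydride and, side-on, the alkene C2-C1, whose end carbon C1 is a methylene and whose inner carbon C2 carries the rest of the substrate. That remainder is a benzyl group bearing a methoxy group and an ester oxygen; the ester continues to a further alkene and ends in a dichlorophenyl ring. At the end, Cu4 holds the carbene and C1, now an alkyl carbon, and C2 has become a methylene of the chain. Both geometries and energies come from a neural network potential, OrbMol v2; the potential was trained to reproduce ωB97M-V/def2-TZVPD, and geometries and energies carry a correction from a small network, which learned at that level from related steps but from none that leave copper on the end carbon. The drawing leaves several matters open. Which carbon of the alkene receives H4, and did the calculation make that choice? The direction of addition was fixed by the drawing and not chosen by the calculation, and the direction with Cu4 on C2 is not part of this account. Does the hydride meet this alkene before it meets the ester or the aryl chlorides? Whether the hydride would take another group of the molecule first was not examined. This is a single step of the cycle, from a complex taken as formed. On which spin surface does the step run? All three points were calculated as singlets. The shape of the step comes next, beginning with the departing hydrogen. At the start Cu4-H4 is 1.58 Å, at the saddle point 1.63 Å. C2-H4 is 1.58 Å in the transition state. Cu4-C2 goes from 2.07 Å at the start to 2.05 Å in the transition state. C2-C1 is 1.38 Å at the start and 1.44 Å at the saddle. Bond lengths at the end are not given, as too few were checked. Energies complete the picture. Barriers count from the first minimum, as gas-phase electronic energy. The path from the start passes over a saddle point 16.5 kcal/mol above the start. One starting conformer lies behind the barrier. Beyond that point, the second minimum sits 14.8 kcal/mol below the first. A last remark concerns the moving atom. Electronic energies hold no zero-point energy, while a hydrogen moves in this step.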